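Take the first reaction: `C[CH:14]=[O:5].C[C:12](=O)[NH2:1]>>C[C@H:14]([O:5][C:12](C)=O)[NH2:1]`. Four atoms carry labels. C14 is the carbonyl carbon of acetaldehyde, the carbon with the methyl group and the aldehyde hydrogen on it, and O5 is its carbonyl oxygen. C12 is the carbonyl carbon of acetamide, which also carries a methyl group and an unlabelled carbonyl oxygen. N1 is the amide nitrogen, an amino group sitting on C12.

Now the second reaction: `C[CH:8]=[CH2:7].C=[CH:6][N:13]=[CH2:2]>>C=[C:6]=[N:13][CH2:2][CH:8](C)[CH3:7]`. Six atoms are named here, and one of them is a hydrogen, which carries no label in the drawing. C8 and C7 are the alkene carbons of propene: C8 is the inner carbon, with the methyl group on it, and C7 is the methylene end. The partner of propene is an imine with a vinyl group on its nitrogen. C6 is the vinyl carbon attached to that nitrogen, and it is double-bonded to an unlabelled methylene end. H6 is the hydrogen on C6. N13 is the imine nitrogen, single-bonded to C6 and double-bonded to C2. C2 is the methylene end of the imine.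

Go back to the aldehyde and the amide and compare them with the product drawn on the right. N1 now sits on C14, so N1-C14 forms. C12 now sits on O5, so C12-O5 forms. C12-N1 breaks. C14-O5 drops to a single bond. In a chemist's words, the acetyl group has moved from nitrogen to oxygen, and the nitrogen has ended up on the old aldehyde carbon. C14 is now a saturated carbon holding its methyl group, its hydrogen, the amino group and the oxygen, and the drawing gives it a defined configuration. The amide and the aldehyde are gone; what is new is an ester and a free amino group on one carbon. Walk from N1 to C14, on to O5, on to C12 and back to N1: the reacting atoms form a ring of four atoms at the transition state.

The second reaction joins carbon to carbon and moves a hydrogen. C8-C2 forms. C6-H6 breaks, and C7-H6 forms, which puts H6 on the methylene end of the propene. C8-C7 drops to a single bond, and C2-N13 drops to a single bond too. N13-C6 rises to a double bond. C7 is now a methyl group, C8 carries two methyl groups and the bond to C2, and C2 is a methylene linking C8 to N13. That makes an isobutyl group on nitrogen. C6 ends with no hydrogen and stands between two double bonds, one to its methylene end and one to N13: the product is a ketenimine. Walk from C6 to H6, on to C7, C8, C2, N13 and back to C6: the reacting atoms form a ring of six atoms at the transition state.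

Side by side, the drawings share a few things. In each reaction two bonds form and one bond breaks. In each, a double bond from carbon to a heteroatom ends as a single bond: the carbonyl of the aldehyde in the first reaction, the imine in the second. Each product has a carbon that was part of a double bond at the start and now carries a new bond to another heavy atom. They part on other points. The first reaction deals in oxygen and nitrogen around carbonyl groups, and the second has one nitrogen among carbons. The first reaction shifts an acyl group, the second a hydrogen. The ring of reacting atoms counts four in one and six in the other. In the first reaction the hydrogens sit on the methyl groups, on C14 and on N1, and every one stays on its atom. In the second they sit on the methyl group, on C8, on C7, on C2, on the unlabelled methylene end and on C6, and H6 is the one that changes atoms.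

In terms of the atoms at the changing bonds, in the second reaction a hydrogen is among the atoms whose bonds form or break, in the first reaction none is; both start from two molecules and end as one; the two are paired because their electronic barriers lie within 5.0 kcal/mol, their heavy atoms within three, they share no molecule and are not of one class.

The level is ωB97M-V/def2-TZVP on geometries from B3LYP-D3(BJ)/def2-SVP in the gas phase throughout; each barrier is counted from the separated molecules. Zero-point and thermal terms come from a frequency calculation at B3LYP-D3(BJ)/def2-SVP, at 298.15 K.

From electronic energy to free energy, the first reaction's barrier in kcal/mol reads 35.7 (electronic energy), 38.4 (zero-point energy added), 36.9 (enthalpy), 52.3 (free energy, harmonic, 1 atm), 49.9 (free energy, low modes after Grimme, 1 M).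

From electronic energy to free energy, the second reaction's barrier in kcal/mol reads 36.8 (electronic energy), 36.7 (zero-point energy added), 35.6 (enthalpy), 49.1 (free energy, harmonic, 1 atm), 47.4 (free energy, low modes after Grimme, 1 M).

Moving the standard state from 1 atm to 1 M lowers both free-energy barriers by 1.9 kcal/mol at 298.15 K (RT ln 24.46): in each reaction two molecules become one saddle point. Apart from the standard state, the last step moves the first reaction's barrier by -0.5 and the second's by +0.2 kcal/mol: the low modes' treatment after Grimme.

In electronic energy the second reaction's barrier is the higher by 1.1 kcal/mol; in free energy (low modes after Grimme, 1 M) the first reaction's is, by 2.5 kcal/mol: the order has turned round. Step by step, the first reaction's barrier less the second's changes by +2.8 with zero-point energy, by -0.4 on the way to enthalpy, by +1.9 on the way to free energy and by -0.7 kcal/mol in the last step; a plus raises the first reaction's barrier against the second's. The largest of the four parts is that of zero-point energy; in 57 of every 100 pairs of this kind (a hydrogen at the changing bonds in one reaction alone; both from two molecules to one) chosen as this one is, computed alike, in which one step leads at all, the same step leads; what zero-point energy gives, the last step takes back in part. Zero-point energy shifts the second reaction's barrier by -0.1 and the first reaction's by +2.7 kcal/mol; the lower of the two steps is the second reaction's.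

C6-H6, the bond that breaks in the second reaction, sits on the vinyl carbon attached to N13 in the imine as drawn. Before anything changes the first reaction has nine bonds to hydrogen as drawn, the second eleven. Above 2,500 cm-1 the first reaction has nine modes in the two separate molecules and nine at the saddle point, the second eleven and ten; in both the first count equals the number of bonds to hydrogen atoms; C6-H6, the one bond to hydrogen that breaks in the second reaction, stands beside one such mode that is missing at its saddle point; the first reaction has no bond to hydrogen that breaks and keeps every such mode. The first reaction's zero-point step has -0.5 from the modes above 2,500 cm-1 and +3.2 kcal/mol from all other modes together, the second's -4.4 and +4.3 kcal/mol: the part of the modes above 2,500 cm-1 is the lower in the second reaction. In the second reaction all other modes together give back about what the modes above 2,500 cm-1 take. In this pair, as in 67 of 100 of its kind, the lower zero-point step is that of the reaction with a hydrogen among the atoms whose bonds form or break; here every pair of the kind is counted, whichever step leads, and only the two zero-point steps are compared.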